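`C[C:1]1([NH2:3])C([CH:2]=[O:5])[CH2:7]1`

Which of the bonds C7-C2, O5-H3, C1-C7 and N3-H3 have to be made and which broken in `C[C:1]1([NH2:3])C([CH:2]=[O:5])[CH2:7]1>>[H]/[N:3]=[C:1](\C)C1[CH:2]([OH:5])[CH2:7]1`? What changes in this step is this: a carbon-carbon bond forms, a hydrogen-oxygen bond forms, a carbon-carbon bond breaks, a hydrogen-nitrogen bond breaks, a carbon-nitrogen single bond becomes a double bond and a carbon-oxygen double bond becomes a single bond; the class of this step holds steps that start from one molecule, taken from a public data set and computed anew, that share one pattern of such changes with it. Of a structure only the changing bonds, and which of them have an atom in common, decide on membership; 10 non-hydrogen atoms is the largest member's size.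

The reactant is one molecule built on a three-membered carbon ring of C1, C7 and an unlabelled ring carbon. C1 carries a methyl group and the amino group of N3, and H3 is one of the two hydrogens on N3. The unlabelled ring carbon carries one hydrogen and the formyl group of C2 and O5, and C7 is the methylene carbon of the ring. C1-C7 breaks, which takes C1 out of the ring, and C7-C2 forms at the formyl carbon. N3-H3 breaks and O5-H3 forms, which carries H3 from nitrogen to oxygen. C1-N3 rises to a double bond and C2-O5 drops to a single bond. At the saddle point the reacting atoms form a ring of six atoms. The product has a new three-membered ring of C2, C7 and the unlabelled carbon. C2 now bears the hydroxyl group of O5 and one hydrogen, and C1, outside the ring, bears the methyl group and a double bond to N3, which has one hydrogen.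

Electronic energies in the gas phase, barriers from the minimum at the reactant end of the path; both levels on geometries from B3LYP-D3(BJ)/def2-SVP. This step's barrier reads 40.7 kcal/mol at B3LYP-D3(BJ)/def2-SVP and 45.5 kcal/mol at ωB97M-V/def2-TZVP, a move by +4.8 kcal/mol. Its class, 60 steps computed alike, has a median of +4.8 kcal/mol for that change, with eight of ten from +2.3 kcal/mol to +8.0 kcal/mol: this step lies inside that span. Take the barrier at B3LYP-D3(BJ)/def2-SVP of a next step computed alike and add the median of its class; the barrier at ωB97M-V/def2-TZVP should lie within 3.2 kcal/mol of that: in the class itself that held for eight of ten or more of the steps. Left as it stands, this step's 40.7 kcal/mol at B3LYP-D3(BJ)/def2-SVP lies 4.8 kcal/mol from its barrier at ωB97M-V/def2-TZVP; adding the median gives 45.5 kcal/mol and leaves 0.0 kcal/mol: within the allowance. This step is itself among the 60 steps counted.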